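`CO[C:2](C[CH:4]([C:1]#N)[OH:3])=[O:9]`

Six atoms form the ring in which the bonds change at the saddle point of this step: C1, C2, O9, H3, O3 and C4. The step is `CO[C:2](C[CH:4]([C:1]#N)[OH:3])=[O:9]>>CO[C:2](C[CH:4]=[O:3])([OH:9])[C:1]#N`. In the reactant `CO[C:2](=[O:9])C[CH:4]([OH:3])[C:1]#N` the cyano carbon C1 and the hydroxyl oxygen O3 both stand on C4, and a methylene group links C4 to the ester carbon C2, which carries the carbonyl oxygen O9. In the product `CO[C:2]([OH:9])([C:1]#N)C[CH:4]=[O:3]` the cyano group stands on C2 and the former H3 on O9. Four bonds are therefore redrawn: C4-C1 breaks, C2-C1 forms, O3-H3 breaks and O9-H3 forms. Around them, C4-O3 rises to a double bond, leaving an aldehyde, and C2-O9 drops to a single bond.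

The saddle point and the minima on both sides of it were optimised at B3LYP-D3(BJ)/def2-SVP in the gas phase; the two other levels considered are single points on those geometries. What this case can show is limited to one thing. How much does the barrier of this one step move when the level is changed, and in which direction? Does the reaction energy move with it?

A convention is needed before any energy is quoted: unless something else is named, an energy here is an electronic energy at B3LYP-D3(BJ)/def2-SVP in the gas phase, and a barrier is counted from the minimum at the reactant end of the path.

The shifts come before the barriers. For the one alternative, set against B3LYP-D3(BJ)/def2-SVP, M06-2X/def2-TZVP//B3LYP-D3(BJ)/def2-SVP raises the barrier, counted from the minimum at the reactant end of the path, by 3.6 kcal/mol, both in electronic energy in the gas phase. For the other, set against B3LYP-D3(BJ)/def2-SVP, ωB97M-V/def2-TZVP//B3LYP-D3(BJ)/def2-SVP raises the barrier, counted from the minimum at the reactant end of the path, by 1.2 kcal/mol, both in electronic energy in the gas phase.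

As for the barriers themselves, on the geometries optimised at B3LYP-D3(BJ)/def2-SVP, the saddle point's and those of the minima on both sides, the barrier in electronic energy above the minimum at the reactant end of the path in the gas phase comes to 55.1 kcal/mol at B3LYP-D3(BJ)/def2-SVP, 58.7 kcal/mol at M06-2X/def2-TZVP and 56.3 kcal/mol at ωB97M-V/def2-TZVP.

The reaction energy is treated separately, in the same sequence of levels. At the geometry's own level the calculation gives a 21.2 kcal/mol reaction energy in electronic energy between the minima at the two ends of the path at B3LYP-D3(BJ)/def2-SVP in the gas phase. The next single points give a 21.2 kcal/mol reaction energy in electronic energy between the minima at the two ends of the path at M06-2X/def2-TZVP//B3LYP-D3(BJ)/def2-SVP in the gas phase. The remaining ones give a 21.0 kcal/mol reaction energy in electronic energy between the minima at the two ends of the path at ωB97M-V/def2-TZVP//B3LYP-D3(BJ)/def2-SVP in the gas phase.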